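Set two molecules next to each other: `CCC(C)(C)S`, the ethyl member, and `CC(C)(S)C#N`, the cyano member. In both, a sulfur atom that bears a hydrogen sits on a carbon with two methyl groups, and the fourth group on that carbon tells the two apart: an ethyl group in one, a cyano group in the other. Both react with the same molecule, `CC(C)=[O+][O-]`, a chain of carbon, oxygen and oxygen in which the carbon holds two methyl groups, the central oxygen carries the formal positive charge and the terminal oxygen the formal negative charge. The ethyl case, with its reacting atoms labelled, is drawn as `C[C:1](C)=[O+:8][O-:3].CCC(C)(C)[SH:5]>>CCC(C)(C)[S:5][C:1](C)(C)[O:8][OH:3]`. Across the arrow, S5 ends up bonded to C1, and H5 ends up on O3. Two bonds form, C1-S5 and O3-H5, and one breaks, S5-H5; C1-O8 drops to a single bond. O8 and O3 stay joined, and the product `CCC(C)(C)[S:5][C:1](C)(C)[O:8][OH:3]` holds an open chain running from S5 through C1, O8 and O3 to H5.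

Two further members complete the series. In `CC(C)([SH:5])CC#N`, the cyanomethyl member, a methylene stands between the sulfur-bearing carbon and the cyano group. In `COC(=O)C(C)(C)[SH:5]`, the methoxycarbonyl member, the carbonyl carbon of the methoxycarbonyl group is bonded directly to the sulfur-bearing carbon. In every member the group that varies sits on the carbon bonded to S5, away from C1, O8 and O3. As drawn, the ethyl and cyanomethyl members place a methylene on that carbon, while the cyano and methoxycarbonyl members place there a carbon with a multiple bond to nitrogen or oxygen. What does this change of group do to the barrier, to the reaction energy, to the distances at the transition state and to the way the three bonds change?

The setting, unless another is named: electronic energy, ωB97M-V/def2-TZVP//B3LYP-D3(BJ)/def2-SVP, the gas phase, with a barrier measured from the separated molecules. The calculation lines up the four members, in rising order of the barrier in electronic energy above the separated molecules at ωB97M-V/def2-TZVP//B3LYP-D3(BJ)/def2-SVP in the gas phase: the cyano member, -7.7 kcal/mol; the methoxycarbonyl member, -3.7 kcal/mol, and the cyanomethyl member, -2.9 kcal/mol, about the same; the ethyl member, -1.1 kcal/mol. Those values span a range of 6.6 kcal/mol between the lowest and the highest value of the barrier in electronic energy above the separated molecules at ωB97M-V/def2-TZVP//B3LYP-D3(BJ)/def2-SVP in the gas phase in the series.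

Now the reaction energies. Between the two sides of the arrow, the calculation places the members, in rising order of the reaction energy in electronic energy between the separate, relaxed molecules of the two sides at ωB97M-V/def2-TZVP//B3LYP-D3(BJ)/def2-SVP in the gas phase: the methoxycarbonyl member, -44.1 kcal/mol; the cyano member, -42.1 kcal/mol; the cyanomethyl member, -38.8 kcal/mol, and the ethyl member, -38.7 kcal/mol, about the same. Does the reaction energy go along with the barrier here?

Among the four members, in three of the four pairs that differ in both, the lower barrier in electronic energy above the separated molecules at ωB97M-V/def2-TZVP//B3LYP-D3(BJ)/def2-SVP in the gas phase goes with the lower reaction energy between the separate, relaxed molecules of the two sides, in the other one with the higher; in one further pair the barrier differs though the reaction energy does not.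

Next comes the geometry of the saddle point, starting with the bond that forms between sulfur and carbon. In the optimised structures, in rising order of the length of C1-S5 at the transition state: the ethyl member, 2.65 Å; the cyanomethyl member, 2.71 Å; the cyano member, 2.91 Å; the methoxycarbonyl member, 2.98 Å. Does this distance go along with the barrier here?

Among the four members, in four of the five pairs that differ in both, the lower barrier in electronic energy above the separated molecules at ωB97M-V/def2-TZVP//B3LYP-D3(BJ)/def2-SVP in the gas phase goes with the longer C1-S5 distance at the transition state, in the other one with the shorter.

The bond that breaks at sulfur is the next distance to look at. For that bond, in rising order of the length of S5-H5 at the transition state: the ethyl member, 1.49 Å, and the cyanomethyl member, 1.52 Å, about the same; the methoxycarbonyl member, 1.58 Å, and the cyano member, 1.59 Å, about the same. Does the S5-H5 distance go along with the barrier here?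

Among the four members, in every pair that differs in both, the lower barrier in electronic energy above the separated molecules at ωB97M-V/def2-TZVP//B3LYP-D3(BJ)/def2-SVP in the gas phase goes with the longer S5-H5 distance at the transition state; in two further pairs the barrier differs though that distance does not.

The bond orders are of Wiberg's kind, in the IAO basis, at B3LYP-D3(BJ)/def2-SVP. How far has each of the three bonds come at the saddle point? Over the series, the transition state is early in all four members. For the new bond at sulfur, in rising order of the share of its change in bond order that C1-S5 has made at the transition state: the methoxycarbonyl member, 16%, and the cyano member, 17%, about the same; the cyanomethyl member, 25%, and the ethyl member, 27%, about the same. For the new bond at the terminal oxygen, in rising order of the share of its change in bond order that O3-H5 has made at the transition state: the ethyl member, 28%, and the cyanomethyl member, 31%, about the same; the methoxycarbonyl member, 38%, and the cyano member, 40%, about the same. For the bond that breaks, in rising order of the share of its change in bond order that S5-H5 has made at the transition state: the ethyl member, 27%, and the cyanomethyl member, 29%, about the same; the methoxycarbonyl member, 36%, and the cyano member, 38%, about the same.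

Within each transition state, the two bonds at the moving hydrogen can be set against each other. O3-H5 and S5-H5 are about equally far along at the transition state of the ethyl member, and at the transition state of the cyano member, O3-H5 and S5-H5 are about equally far along. O3-H5 and S5-H5 are about equally far along at the transition state of the cyanomethyl member, and at the transition state of the methoxycarbonyl member, O3-H5 and S5-H5 are about equally far along.

How evenly do the three bonds change in each member? In rising order of the synchronicity at the transition state: the methoxycarbonyl member, 0.76, and the cyano member, 0.77, about the same; the cyanomethyl member, 0.94, and the ethyl member, 0.98, about the same. For the members whose barriers were named at the outset, on average the three forming and breaking bonds stand at 27% of their change in bond order at the transition state of the ethyl member, and on average the three forming and breaking bonds stand at 32% of their change in bond order at the transition state of the cyano member. For the remaining two, on average the three forming and breaking bonds stand at 29% of their change in bond order at the transition state of the cyanomethyl member, and on average the three forming and breaking bonds stand at 30% of their change in bond order at the transition state of the methoxycarbonyl member. One further pair stands out in the cyanomethyl case: S5-H5 and C1-S5 are about equally far along at the transition state of the cyanomethyl member.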